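`[Cl:8][C:2][Cl:1].CC(C)(C(F)(F)F)[C:3]#[CH:9]>>CC(C)(C(F)(F)F)[C:3]1=[CH:9][C:2]1([Cl:8])[Cl:1]`

`[Cl:8][C:2][Cl:1].CC(C)(c1ccc(C(F)(F)F)cc1)[C:3]#[CH:9]>>CC(C)(c1ccc(C(F)(F)F)cc1)[C:3]1=[CH:9][C:2]1([Cl:8])[Cl:1]`

One class holds both reactions shown: taken from left to right as drawn, either one is an addition of a singlet carbene to an alkyne (a cyclopropene forms).

Both left-hand sides hold the same carbene, whose carbon C2 bears the chlorine atoms Cl1 and Cl8 and nothing else, beside a terminal alkyne with C9 as its hydrogen-bearing end and C3 as its internal carbon. C3 carries a quaternary carbon with two methyl groups. Each right-hand side is a single molecule. In the trifluoromethyl member and the 4-(trifluoromethyl)phenyl member alike, the right-hand side has two bonds that the left-hand side lacks, C2-C9 and C2-C3. These close a three-membered ring of C2, C3 and C9. The C9-C3 bond is drawn triple on the left-hand side and double on the right-hand side, so one of its three bonds is gone; no pair of bonded atoms is separated. The one group that is changed stands on the quaternary carbon. In the trifluoromethyl member it is a trifluoromethyl group, and in the 4-(trifluoromethyl)phenyl member it is a phenyl ring with a trifluoromethyl group para to the ring carbon joined to the quaternary carbon. On both sides the quaternary carbon lies between this group and C3, so the group's attachment atom stands two bonds from C3 and is next to none of the atoms C2, C3 and C9.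

A reaction energy is, for both members, the difference between the separate, relaxed molecules of the two sides, left-hand side subtracted from right-hand side; the level B3LYP-D3(BJ)/def2-SVP and the gas phase are common to the four reaction energies; neither kind of energy has structures of its own: structures and harmonic frequencies are those of B3LYP-D3(BJ)/def2-SVP; which member has the lower, that is the more negative, reaction energy is said only for differences above 1.0 kcal/mol; free energy is meant at 298.15 K, with each molecule as an ideal gas at 1 atm; two molecules end as one in both reactions: translation and rotation are given up for vibration, a loss of entropy that the free energy counts and the electronic energy does not. For the reaction energy in electronic energy the calculation returns -74.4 kcal/mol for the trifluoromethyl member and -73.9 kcal/mol for the 4-(trifluoromethyl)phenyl member, 0.5 kcal/mol from each other: no lower member is named. The trifluoromethyl member's reaction energy in free energy amounts to -59.0 kcal/mol, the 4-(trifluoromethyl)phenyl member's to -57.7 kcal/mol; the trifluoromethyl member's reaction energy is the lower of the two, by 1.3 kcal/mol. On paper, the 4-(trifluoromethyl)phenyl member's reaction forwards and the trifluoromethyl member's backwards add up to an exchange, whose energy is the 4-(trifluoromethyl)phenyl member's reaction energy less the trifluoromethyl member's. On going from electronic energy to free energy the reaction energy of the trifluoromethyl member shifts by +15.4 kcal/mol, the one of the 4-(trifluoromethyl)phenyl member by +16.2 kcal/mol: the difference goes from +0.5 kcal/mol to +1.3 kcal/mol, a change of 0.8 kcal/mol. For this class the count runs over 177 pairs, which draw on 135 reactions: signs aside, the median is 15.8 kcal/mol for a reaction energy's shift and 0.5 kcal/mol for a difference's change, and 1.0 kcal/mol bounds the change in eight pairs out of ten; 79 pairs can be ranked in electronic energy, and in free energy the ranking is unchanged in 53, reversed in none and lost, as too close, in 26; this pair was itself counted. On a further pair from this class, no correction is applied: the difference in electronic energy is taken over in free energy, and eight times out of ten that misses by 1.0 kcal/mol or less; in 53 of the 79 ranked pairs the lower member stays the same; single reaction energies are shifted at least twice as much, 15.8 kcal/mol against 0.5 kcal/mol in the median; the accuracy of the harmonic treatment is not what these counts test. This pair's own difference changes by 0.8 kcal/mol between the two settings, within the rule's 1.0 kcal/mol; and a ranking is possible in free energy (the trifluoromethyl member lower) but not in electronic energy.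

How often such an estimate holds was counted on some computed cases of the class; for further cases it may hold less often.

For steps of this kind the more reliable ωB97M-V/def2-TZVP puts the electronic reaction energy about 6 kcal/mol higher than B3LYP-D3(BJ)/def2-SVP does.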